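Both partners as drawn are ketenes, `CC=[C:2]=[O:5]` and `CC[C:1](C)=[C:8]=O`, each built on a central carbon that carries one double bond to oxygen and one double bond to another carbon. In the monosubstituted ketene the central carbon is C2, its oxygen is O5, and the carbon next to C2 bears one methyl group and one hydrogen. In the disubstituted ketene the central carbon is C8, and the carbon next to it is C1, which bears a methyl group and an ethyl group and carries no hydrogen. The oxygen on C8 has no label of its own.

The product as drawn is `C/C=[C:2]1\[O:5][C:8](=O)[C@@:1]1(C)CC`. It holds every atom of both ketenes, and nothing is lost from either partner. The product is a lactone whose ring has four atoms, three carbons and one oxygen. Reading the drawing atom by atom, two bonds form in this step, C1-C2 and C8-O5. Each ketene contributes one atom to each new bond. C1-C8 drops to a single bond, and C2-O5 drops to a single bond. The two double bonds that react therefore belong to different partners: the carbon-carbon one of the disubstituted ketene and the carbon-oxygen one of the monosubstituted ketene. The remaining double bonds stay as drawn. C8 carries its unlabelled oxygen as a carbonyl group and is also bound to O5, as the ester carbon of the lactone. C2 keeps its double bond to the neighbouring carbon, which now lies outside the ring as an ethylidene group. C1 ends up with four carbon neighbours: the methyl carbon, the ethyl carbon, C2 and C8.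

Energies are electronic, at B3LYP-D3(BJ)/def2-SVP; the barrier is counted from the complex of the two partners; each number in a solvent rests on single points at the gas-phase geometries and is set against the gas phase; 0.5 kcal/mol or less counts as about the same. The calculation arrives at a barrier of 19.1 kcal/mol in the gas phase. The conductor-like model lowers the barrier by 5.9 kcal/mol in acetonitrile and lowers it by 3.1 kcal/mol in toluene. SMD lowers the barrier by 5.7 kcal/mol in acetonitrile and lowers it by 2.4 kcal/mol in toluene. The two continuum models part most for toluene: SMD gives a barrier 0.7 kcal/mol higher than the conductor-like model. The charges are IAO charges. The labelled atoms are, as drawn, C1 and C8 of the disubstituted ketene and C2 and O5 of the monosubstituted ketene; C1-C2 and C8-O5 form at them, while C1-C8 and C2-O5 drop to single bonds. At the transition state the labelled atoms bear about as much charge, signs aside, as at the reactant end of the path. In every 100 steps computed alike whose labelled atoms bear about as much charge, signs aside, at the transition state, acetonitrile in the conductor-like model lowers the barrier in 51, raises it in 16 and leaves it about the same in 33: this step belongs to the 51 with the lower barrier; in SMD acetonitrile lowers this step's barrier.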